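How high is the barrier in this step? I turn to the drawing.

`[Rh+2:3]<-1<-2<-3<-4([O:4]C(=[O:1])C)(<-[cH-]5[cH]1[cH]2[cH]4[cH]53)<-[n:5]1c(-c2[cH:6]c(ccc2)O)c(nc2c1ncnc2)-c1cc(O)ccc1>>[Rh+2:3]<-1<-2<-3<-4<-5([c:6]6c(cccc6-c6[n:5]1c1c(nc6-c6cccc(O)c6)cncn1)O)(<-[cH]1[cH]2[cH]3[cH-]4[cH]51)<-[O:4]=C([OH:1])C`

The step is a carbon-hydrogen cleavage at rhodium in which a bound carboxylate takes the hydrogen. I want numbers for it, and I have them. The source of both energies and geometries is OrbMol v2 (a neural network potential). Now I read the metal. The ligands on Rh3 at the start include cyclopentadienyl and acetate. N5 sits on Rh3 as well, and it belongs to a fused pair of nitrogen rings. The acetate holds Rh3 through O4 alone, and O1 hangs free, facing outward in the drawing. A hydroxyphenyl ring sits on the carbon beside N5. C6 is its carbon between that link and the carbon with the hydroxyl group. A second hydroxyphenyl ring sits on the next carbon along, and none of its atoms carry a label. As drawn, Rh3-C6 and H6-O1 form, and C6-H6 breaks. At the end, Rh3 and N5 and C6 lie in one new chelate ring, and acetic acid stays on the metal through O4. This is one step of the cycle, from a complex taken as formed.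

What does the drawing leave open? Does C6 touch the metal at the start? Though it is not drawn, at the start C6 is in contact with Rh3. Does the barrier count the chelate opening? Opening the carboxylate chelate comes before this step and is not in the barrier. What charge do I carry? The system is a cation with one charge, treated without a counterion.

Now I follow the moving atoms. At the outset C6-H6 is 1.09 Å, at the top 1.27 Å. At the top Rh3-C6 measures 2.20 Å; it is 2.43 Å at the outset and 2.03 Å at the finish. H6-O1 passes from 1.39 Å at the top to 0.98 Å at the finish. At the top the angle C6-H6-O1 comes to 167°. Then I check the atoms around the metal. Rh3-O4 stands at 2.07 Å at the top, against 2.03 Å at the outset and 2.14 Å at the finish. The angle O4-Rh3-C6 is 99° at the top. The angle N5-Rh3-C6 moves from 77° at the top to 78° at the finish.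

Now the energies. OrbMol v2 approximates ωB97M-V/def2-TZVPD, and a small network taught at that level on like steps corrected its electronic energies. What about the zero-point term? Zero-point energy is left out of the electronic energies, while a hydrogen moves in this step. Barriers count from the starting form, as gas-phase electronic energy. The path passes through a saddle point 4.7 kcal/mol above the start. The barrier rests on one initial conformer. I take the last number. The end lies 11.4 kcal/mol below the start.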